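Two bonds have to be made in `CC(C)[C:5]#[N+:2][O-:6].CC[C:8]#[C:4]C>>CC[c:8]1[c:5](C(C)C)[n:2][o:6][c:4]1C`: C5-C8 and O6-C4. No bond is drawn as broken. Look instead at C5-N2 and C8-C4, both drawn triple on the left: each ends up inside a new ring of five atoms that runs C5, C8, C4, O6, N2. The isopropyl group stays on C5, the ethyl group on C8 and the methyl group on C4.

The step drawn here, read from left to right, is a 1,3-dipolar cycloaddition of a nitrile oxide to an alkyne.

So what do you want to know? How high is the barrier of this step? And when somebody quotes the barrier, which number do they mean? One saddle point carries several numbers, all of them correct, and of each you have to ask what kind of energy it is and from where it is counted.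

Let us fix a convention before any energy comes in: unless something else is named, barriers are counted from the separated molecules and given in electronic energy, in the gas phase, at ωB97M-V/def2-TZVP//B3LYP-D3(BJ)/def2-SVP. On that convention this step has a 16.4 kcal/mol barrier above the separated molecules, in electronic energy at ωB97M-V/def2-TZVP//B3LYP-D3(BJ)/def2-SVP in the gas phase.

What does the bare electronic energy leave out? Go through the kinds one at a time. Put zero-point energy in and you read a 17.3 kcal/mol barrier above the separated molecules, in electronic energy with zero-point energy at ωB97M-V/def2-TZVP//B3LYP-D3(BJ)/def2-SVP in the gas phase. The enthalpy of activation is the difference in enthalpy between the transition state and the starting point, each being the electronic energy plus its zero-point and thermal corrections. For our step the calculation finds a 16.7 kcal/mol barrier above the separated molecules, in enthalpy at ωB97M-V/def2-TZVP//B3LYP-D3(BJ)/def2-SVP in the gas phase.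

What about free energy? Here you meet a 32.1 kcal/mol barrier above the separated molecules, in free energy (harmonic, 1 atm) at ωB97M-V/def2-TZVP//B3LYP-D3(BJ)/def2-SVP in the gas phase. Does the treatment of the low modes enter? With the low modes after Grimme the step shows a 31.4 kcal/mol barrier above the separated molecules, in free energy (low modes after Grimme, 1 atm) at ωB97M-V/def2-TZVP//B3LYP-D3(BJ)/def2-SVP in the gas phase. And the standard state? In the molar standard state you find a 30.2 kcal/mol barrier above the separated molecules, in free energy (harmonic, 1 M) at ωB97M-V/def2-TZVP//B3LYP-D3(BJ)/def2-SVP in the gas phase. With the low modes after Grimme in that same standard state, you arrive at a 29.6 kcal/mol barrier above the separated molecules, in free energy (low modes after Grimme, 1 M) at ωB97M-V/def2-TZVP//B3LYP-D3(BJ)/def2-SVP in the gas phase.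

Now the other question: from where is the barrier counted? Everything so far started from the separated molecules. Counted from the complex that the two partners form, the step has a 21.4 kcal/mol barrier above the complex of the two partners, in electronic energy at ωB97M-V/def2-TZVP//B3LYP-D3(BJ)/def2-SVP in the gas phase. In free energy, from that same complex, you read a 24.9 kcal/mol barrier above the complex of the two partners, in free energy (harmonic, 1 M) at ωB97M-V/def2-TZVP//B3LYP-D3(BJ)/def2-SVP in the gas phase.

Where does the step lead? The step has a -73.0 kcal/mol reaction energy between the minima at the two ends of the path, in electronic energy at B3LYP-D3(BJ)/def2-SVP in the gas phase. The path shows a -77.6 kcal/mol reaction energy between the minima at the two ends of the path, in electronic energy at ωB97M-V/def2-TZVP//B3LYP-D3(BJ)/def2-SVP in the gas phase.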